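A forecaster with only the structures in hand would think first of two unlike molecules, one rich in electrons and the other poor in them. The reaction as drawn is `CO/[CH:4]=[CH:9]/[CH:5]=[CH2:2].O=C1C=C(Cl)C(=O)[CH:3]=[CH:8]1>>CO[C@H:4]1[CH:9]=[CH:5][CH2:2][C@@H:8]2C(=O)C=C(Cl)C(=O)[C@H:3]12`. The step drawn here, read from left to right, is a Diels-Alder reaction. Partner A is `[CH2:2]=[CH:5]/[CH:9]=[CH:4]/OC`, which bears C2, C4, C5 and C9, and partner B is `O=C1[CH:8]=[CH:3]C(=O)C(Cl)=C1`, which bears C3 and C8.

In partner A a methoxy group stands on C4, C2 is the methylene end of the chain, and C5 and C9 lie between them. Partner B is a six-membered ring with two carbonyl groups and a chlorine, and C3 and C8 are the carbons of one of its ring double bonds. The new bonds C2-C8 and C4-C3 form and a second ring closes. C5-C9 rises to a double bond, while C2-C5, C9-C4 and C8-C3 each drop to a single bond.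

The methoxy group on C4 was thought to push electron density toward C2. C8-C3 should be depleted by the two carbonyl groups beside it, and the chlorine should deplete it further. The forecaster inferred that the two new bonds would not form in step. C2 should be the most nucleophilic carbon of partner A and C8 a good acceptor site, so C2-C8 should have come a good way at the transition state. The forecaster judged that C4 would be a poorer donor site, and it reasoned that C4-C3 would stay long. The mismatch between the partners should ease the electronic hurdle, but the forecaster expected the entropy penalty of bringing two molecules together to add to it in free energy. The forecaster concluded that bond formation would on average remain short of the product value, and that the transition state would lie on the early side of the path.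

The geometry of the saddle point comes first. The transition state is exo, and its reacting atoms form a ring of six atoms. The path runs in one stage, with a single imaginary frequency of 416i cm-1 at the saddle point. The optimised structure has C2-C8 at 2.06 Å at the transition state. The forecast of 2.12 Å for C2-C8 turned out 0.06 Å too long, which counts as a hit. The second new bond stands with C4-C3 at 2.46 Å. The forecast of 2.55 Å for C4-C3 turned out 0.09 Å too long, which counts as a hit. The product carries C2-C8 at 1.53 Å at the product end of the path and C4-C3 at 1.55 Å.

As to the energetics, the level is ωB97X-D/def2-SVP//B3LYP-D3(BJ)/def2-SVP in the gas phase, the energies are given in free energy (harmonic, 1 M) and a barrier is counted from the separated molecules, unless something else is named. Partner A offers the HOMO of partner A at -5.8 eV at B3LYP-D3(BJ)/def2-SVP, and partner B offers the LUMO of partner B at -3.9 eV at B3LYP-D3(BJ)/def2-SVP. The gap from the HOMO of partner B to the LUMO of partner A at B3LYP-D3(BJ)/def2-SVP, 7.3 eV, is larger than the gap from the HOMO of partner A to the LUMO of partner B at B3LYP-D3(BJ)/def2-SVP, 1.9 eV. At the saddle point itself, the 21.5 kcal/mol of electronic energy to distort partner A, the 11.6 kcal/mol of electronic energy to distort partner B and the electronic interaction energy of -26.4 kcal/mol between them add up to the barrier of 6.7 kcal/mol in electronic energy above the separated molecules at B3LYP-D3(BJ)/def2-SVP in the gas phase. The climb in the calculation comes out as a 24.0 kcal/mol barrier in free energy (harmonic, 1 M) above the separated molecules at ωB97X-D/def2-SVP//B3LYP-D3(BJ)/def2-SVP in the gas phase. The blind forecast of 23.0 kcal/mol for the barrier in free energy (harmonic, 1 M) above the separated molecules at ωB97X-D/def2-SVP//B3LYP-D3(BJ)/def2-SVP in the gas phase turned out 1.0 kcal/mol too low, which counts as a hit. Beyond the saddle point, the step ends with a -28.9 kcal/mol reaction energy in free energy (harmonic, 1 M) between the separate, relaxed molecules of the two sides at ωB97X-D/def2-SVP//B3LYP-D3(BJ)/def2-SVP in the gas phase.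

For the bonds themselves, bond orders are Wiberg bond orders in the IAO basis and charges are IAO charges, at B3LYP-D3(BJ)/def2-SVP. Electron flow between the molecules is plain in the computed charges: partner A has given up 0.28 e of charge at the transition state, and partner B has taken up 0.28 e of charge at the transition state. The new bonds appear with a bond order of 0.47 for C2-C8 at the transition state and a bond order of 0.23 for C4-C3. Along the chain of partner A the calculation has a bond order of 1.43 for C5-C9, a bond order of 1.39 for C2-C5 and a bond order of 1.38 for C9-C4. C2-C8 has made 47% of its change in bond order, and C4-C3 has made 25% of its change in bond order. The two forming bonds have made 36% of their change in bond order on average. The blind forecast that the transition state would be early holds: the transition state is early. For steps of this kind the more reliable ωB97M-V/def2-TZVP puts the reaction energy about 6 kcal/mol higher than ωB97X-D/def2-SVP does, which would make it about -23 kcal/mol in free energy for this step. For steps of this kind ωB97M-V/def2-TZVP puts the barrier about 3 kcal/mol higher than ωB97X-D/def2-SVP does.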